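In `C[N+:4]([B-:8](F)(F)[CH2:9][C:6](c1cccc(F)c1)=[CH2:2])=[CH2:3]>>C[N:4]([B:8](F)F)[CH2:3][CH2:2][C:6](c1cccc(F)c1)=[CH2:9]`, one bond has to form, C2-C3, and one has to break, C9-B8. The step drawn here, read from left to right, is a transfer of the allyl group from boron to the imine carbon within the adduct of an allylborane with an imine, over a ring of six, giving an aminoborane.

Read the left side atom by atom. B8 carries two fluorines and is bonded to N4 and to C9; the formal negative charge stands on B8 and the formal positive charge on N4. N4 carries a methyl group and is double-bonded to the methylene end C3. C9 is a methylene joined to C6, and C6 bears the aryl ring with its fluorine and a double bond to the methylene end C2. The atoms that take part thus run as a chain from C3 through N4, B8, C9 and C6 to C2, so the new bond joins the two ends of that chain. On the right side, C3 and C2 are joined, B8 keeps N4 and its two fluorines, and both formal charges are gone. The drawn double bonds change places too: C6-C9 rises to a double bond, C2-C6 drops to a single bond, and N4-C3 drops to a single bond.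

Two conventions come in here for all that is told below. Unless something else is named, an energy here is an electronic energy at B3LYP-D3(BJ)/def2-SVP in the gas phase and a barrier is counted from the minimum at the reactant end of the path. Charges are IAO charges and bond orders are Wiberg bond orders in the IAO basis.

How far apart do C2 and C3 stand on the path, and what does C9-B8 measure at that same place? 25% of the way along the stretch of the path in which the bonds change, the electronic energy at B3LYP-D3(BJ)/def2-SVP in the gas phase lies 7.5 kcal/mol above the minimum at the reactant end of the path; C2-C3 measures 2.43 Å (bond order 0.16), C9-B8 measures 1.71 Å (0.77).

Where does the transition state lie? The transition state is reached at 45% of the stretch of the path in which the bonds change. The two forming and breaking bonds have made 40% of their change in bond order at the transition state, on average: by that measure (under 40% early, over 60% late) it is central; where it lies on the way, in per cent of the stretch, is another measure. Along the path the bonds change in one stage. At the saddle point C2, C3, N4, B8, C9 and C6 form a ring of six atoms, and these lie roughly as in the boat form of cyclohexane.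

How high is that saddle point? The calculation gives an 11.1 kcal/mol barrier in electronic energy above the minimum at the reactant end of the path at B3LYP-D3(BJ)/def2-SVP in the gas phase. Right beside it stands a 15.5 kcal/mol barrier in electronic energy above the minimum at the reactant end of the path at ωB97M-V/def2-TZVP//B3LYP-D3(BJ)/def2-SVP in the gas phase.

What do C2-C3 and C9-B8 measure on the far side of the saddle point? 76% of the way along the stretch of the path in which the bonds change, the electronic energy at B3LYP-D3(BJ)/def2-SVP in the gas phase lies 5.2 kcal/mol below the minimum at the reactant end of the path; C2-C3 measures 1.67 Å (bond order 0.90), C9-B8 measures 2.21 Å (0.18). The path goes on beyond the point at 76% of that stretch: the energy there is still 20.6 kcal/mol above the minimum at the product end of the path. The step comes with a reaction energy that comes to -25.8 kcal/mol in electronic energy between the minima at the two ends of the path at B3LYP-D3(BJ)/def2-SVP in the gas phase.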